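Read off with me which groups sit on and next to the reacting atoms of this step: `COC(=O)[C@:5]12[C@@H](C)[C@H](SC)[C@H:3]([CH:2]=[CH:4]1)[O:7][C:9]2=O>>COC(=O)[C:5]1=[CH:4][CH:2]=[CH:3][C@@H](SC)[C@@H]1C.O=[C:9]=[O:7]`. As drawn, from left to right, this step is a retro-Diels-Alder loss of carbon dioxide from the bicyclic adduct of a 2-pyrone and an alkene. What does C5 carry on the left? It has four carbon neighbours: C4, C9, the carbonyl carbon of a methyl ester group, and a ring carbon with a methyl group and one hydrogen. And C3? It holds one hydrogen, O7, C2 and a ring carbon that bears a methylsulfanyl group. That ring carbon and the methyl-bearing one are bonded to each other, and they make up one of the three bridges between C5 and C3. Another bridge is the pair C4 and C2, joined by a double bond. The remaining bridge is O7 and C9, where C9 also carries a carbonyl oxygen. What stands on the right? Two separate molecules. One is carbon dioxide, made of C9, O7 and that carbonyl oxygen. The other is a single ring of six carbon atoms with two carbon-carbon double bonds. Which bonds are gone? Two break: C5-C9 and C3-O7. Which bonds are new? No pair of atoms that stood unbonded on the left is joined on the right. Instead, C5-C4 rises to a double bond and C2-C3 rises to a double bond, while C4-C2 drops to a single bond. O7-C9 rises to a double bond too, beside the bond from C9 to the carbonyl oxygen. Reaction energies are differences between the separate, relaxed molecules of the two sides; the geometries come from B3LYP-D3(BJ)/def2-SVP and stay the same at both levels; the comparison is of electronic energies in the gas phase. This step's reaction energy reads -13.1 kcal/mol at B3LYP-D3(BJ)/def2-SVP and -9.6 kcal/mol at ωB97M-V/def2-TZVP: the reaction energy shifts by +3.5 kcal/mol. For this class (384 counted steps), the median shift is +1.5 kcal/mol and eight of ten fall between +0.7 kcal/mol and +2.7 kcal/mol; among those counted, this step lies over that span. With a further step of this class in hand, add 1.5 kcal/mol to the value at B3LYP-D3(BJ)/def2-SVP, and the result estimates its reaction energy at ωB97M-V/def2-TZVP, give or take 1.2 kcal/mol, as far as that span reaches from the median; it is the shift's spread that the margin measures: how near either level comes to the true value is another matter. Worked on this step, -13.1 kcal/mol plus 1.5 kcal/mol makes -11.6 kcal/mol; the value computed at ωB97M-V/def2-TZVP is -9.6 kcal/mol; 2.0 kcal/mol apart, outside the margin.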